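Which bonds change in this step, and what does each reacting atom carry on either side of the arrow?

Start with what sits on the reacting atoms in the reactant, `C[C:5](C)([CH3:4])[N+:6](C)(C)[O-:3]`. N6 carries four groups: two methyl groups, the oxygen O3 and the carbon C5. N6 bears a formal positive charge, and O3, bonded to N6 alone, bears a formal negative charge. C5 is a quaternary carbon. Besides N6 it holds two unlabelled methyl groups and a third methyl carbon, C4, and with these three carbons it makes up a tert-butyl group on N6. C4 carries the named hydrogen H4 and two further hydrogens. Read along the bonds as drawn, the reacting atoms make a chain: O3 to N6, N6 to C5, C5 to C4, C4 to H4. The whole reaction as drawn is `C[C:5](C)([CH3:4])[N+:6](C)(C)[O-:3]>>C[C:5](C)=[CH2:4].C[N:6](C)[OH:3]`. As drawn, from left to right, this step is a Cope elimination.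

Now take the changes one at a time. Two bonds break, H4-C4 and C5-N6, and one bond forms, H4-O3. The reactant parts into two neutral molecules. In the alkene `[CH2:4]=[C:5](C)C`, C4-C5 rises to a double bond: C4 is now a methylene end, and C5 bears that end and its two methyl groups. In the other product, `C[N:6](C)[OH:3]`, N6 bears its two methyl groups and O3, while O3 bears N6 and the former H4. Both N6 and O3 are formally neutral there.

Barriers from the reactant at its lowest located minimum, in electronic energy, in the gas phase, on geometries optimised at B3LYP-D3(BJ)/def2-SVP. The barrier of this step: 28.1 kcal/mol at M06-2X/def2-TZVP; 27.1 kcal/mol at ωB97M-V/def2-TZVP; the move, -1.0 kcal/mol. Of its class 58 steps are computed alike: for them that move has a median of -0.7 kcal/mol, and eight of ten lie between -1.0 kcal/mol and 0.0 kcal/mol: this step lies at the lower edge of that span. What to allow for on a next step of this class computed alike: 0.7 kcal/mol around the barrier at M06-2X/def2-TZVP with the class's median added, as in eight of ten or more of these steps. For this step the sum is 27.4 kcal/mol and the barrier at ωB97M-V/def2-TZVP 27.1 kcal/mol: 0.3 kcal/mol apart, within the allowance.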